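`CC[C@:1]1(c2c(F)c(F)c(F)c(F)c2F)[CH2:4][C:6](=O)[O:8]1`

An ethyl group and a pentafluorophenyl group sit on C1, the fully substituted ring carbon of the reactant, in `CC[C@:1]1(c2c(F)c(F)c(F)c(F)c2F)[CH2:4][C:6](=O)[O:8]1>>CC[C:1](c1c(F)c(F)c(F)c(F)c1F)=[CH2:4].O=[C:6]=[O:8]`. As drawn, from left to right, this step is a loss of carbon dioxide from a beta-lactone ([2+2] cycloreversion to an alkene).

How is the reactant built? It is a lactone whose ring has four members. Going round that ring, C1 is bonded to the methylene carbon C4, C4 to the carbonyl carbon C6, C6 to the ring oxygen O8, and O8 to C1.

What sits on each of these ring atoms? C1 is a stereocentre, with four different neighbours: the ethyl group, the pentafluorophenyl group, C4 and O8. The aryl group carries fluorine on all five of its free ring positions, including the two beside its bond to C1. C4 bears two hydrogens beyond its ring bonds. C6 bears the carbonyl oxygen, which has no label. O8 has only its two ring bonds.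

Which bonds of the ring are cut? C4-C6 breaks and C1-O8 breaks. These two bonds stand opposite each other in the ring, so the reactant comes apart into two molecules.

What is new in those two molecules? In `[CH2:4]=[C:1](CC)c1c(F)c(F)c(F)c(F)c1F`, C4-C1 rises to a double bond. C1 is now an alkene carbon bearing the ethyl and pentafluorophenyl groups, and C4 is a methylene end. In `O=[C:6]=[O:8]`, O8-C6 rises to a double bond, and C6 now bears two doubly bonded oxygens.

Both barriers are electronic energies in the gas phase, counted from the reactant at its lowest located minimum, on geometries from B3LYP-D3(BJ)/def2-SVP. The barrier of this step: 35.4 kcal/mol at B3LYP/def2-SVP; 34.5 kcal/mol at B3LYP-D3(BJ)/def2-SVP; the move, -0.9 kcal/mol. In its class, 166 steps computed alike, the same change comes to -0.8 kcal/mol in the median and to between -1.3 kcal/mol and -0.5 kcal/mol in eight of ten: this step lies inside that span. For a next step of this class computed alike: add the class's median to the barrier at B3LYP/def2-SVP and allow for 0.5 kcal/mol: so near the sum came to the barrier at B3LYP-D3(BJ)/def2-SVP in eight of ten or more of these steps. For this step the sum is 34.6 kcal/mol and the barrier at B3LYP-D3(BJ)/def2-SVP 34.5 kcal/mol: 0.1 kcal/mol apart, within the allowance.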